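`C[Si](C)(C)C[N+:1]([BH-:5](C)C)=[CH2:2]>>C[Si](C)(C)C[N:1]([B:5](C)C)[CH3:2]`

`CC(=O)OC[N+:1]([BH-:5](C)C)=[CH2:2]>>CC(=O)OC[N:1]([B:5](C)C)[CH3:2]`

Each of the two reactions drawn here, read from left to right, is a hydride shift from boron to carbon in the Lewis adduct of a borane and an imine.

One group is swapped between these two structures, the group on N1, and the rest of the drawing stays the same. In the (trimethylsilyl)methyl member that group is a methylene carbon bearing a silicon with three methyl groups; in the acetoxymethyl member it is a methylene carbon bearing the oxygen of an acetate ester. Each reactant has N1 drawn with a positive charge and a double bond to the methylene end, C2. N1 also carries B5, which is drawn with a negative charge and holds two methyl groups and the hydrogen H5. In both members H5-C2 forms and B5-H5 breaks, so H5 passes from B5 to C2, an atom two bonds away across N1. C2-N1 drops to a single bond in the same step. The changed group is bonded directly to N1, which keeps its three neighbours and stands next to both C2 and B5. The silicon of the one member and the ester oxygen of the other each stand one carbon out from N1. Each product is a neutral aminoborane: B5 holds two methyl groups and N1, and N1 holds B5, the unchanged group and C2, now a methyl carbon with the former H5 on it.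

Each structure is optimised at B3LYP-D3(BJ)/def2-SVP, and the harmonic frequencies are computed on it at the same level; which barrier is the lower is said only for gaps over 1.0 kcal/mol; every barrier below is computed at B3LYP-D3(BJ)/def2-SVP in the gas phase; for either member a barrier is the height above the reactant at its lowest located minimum; to get the zero-point-corrected energy, the harmonic vibrations' zero-point energy is added to the electronic energy.

In electronic energy the calculation gives 29.5 kcal/mol for the (trimethylsilyl)methyl member and 25.4 kcal/mol for the acetoxymethyl member; the gap is 4.1 kcal/mol, and the lower barrier is the acetoxymethyl member's.

The (trimethylsilyl)methyl member's barrier stands at 27.8 kcal/mol and the acetoxymethyl member's at 24.4 kcal/mol in the zero-point-corrected energy, a gap of 3.4 kcal/mol with the acetoxymethyl member as the lower.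

From electronic energy to the zero-point-corrected energy the (trimethylsilyl)methyl member's barrier moves by -1.7 kcal/mol and the acetoxymethyl member's by -1.0 kcal/mol; the acetoxymethyl member's barrier less the (trimethylsilyl)methyl member's makes a gap of -4.1 kcal/mol before the change and of -3.4 kcal/mol after, a move of 0.7 kcal/mol.

Across 130 counted pairs of 95 reactions in this class, a single barrier moves by a median of 1.4 kcal/mol, the gap of a pair by a median of 0.2 kcal/mol, signs left aside; eight of ten gaps stay within 0.4 kcal/mol; of the 83 pairs whose gap is called in electronic energy, the order in the zero-point-corrected energy is the same in 80, the reverse in none and too close to call in 3; this pair is one of those counted.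

As for a further pair of this class, take the gap in electronic energy as the estimate of the gap in the zero-point-corrected energy, usually to within 0.4 kcal/mol; against a gap's 0.2 kcal/mol, a barrier's own median move is 1.4 kcal/mol: twice as much or more; none of these numbers says how accurate the harmonic treatment is.

With 0.7 kcal/mol, the move of this pair's gap lies beyond the allowance of 0.4 kcal/mol; the pair's order holds: the acetoxymethyl member has the lower barrier in electronic energy and in the zero-point-corrected energy.

How often such an estimate holds was counted on some computed cases of the class; for further cases it may hold less often.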